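A: The forecaster could see the structures, the bonds that change, the level and the medium. It could see no number of the calculation.

B: Show me what it had.

A: As drawn: `C[N:8](C)[C@]12C[C@@H]3C[C@@H](C[C@H](C2)c2c3cccc2)C1.[CH3:3][Br:4]>>C1[C@@H]2C[C@@H]3c4ccccc4[C@H]1C[C@](C3)([N+:8](C)(C)[CH3:3])C2.[Br-:4]`

B: Which bonds change?

A: N8-C3 forms and C3-Br4 breaks. In the product N8 bears a positive charge and bromide stands as an anion. In kind, the step is a halide displacement at carbon by a tertiary amine.

B: What did the forecaster make of the barrier?

A: It reasoned that separating charge between neutral partners would be the main cost. The forecaster thought three alkyl groups on N8 would make the lone pair a stronger donor and would stabilise the positive charge. It also expected the polarisable cage to help stabilise the developing cation.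

B: Anything pulling against that?

A: The forecaster judged that methylene hydrogens of the cage would hinder the approach, though the small methyl groups should limit that penalty. It reasoned that dipolar attraction at the transition state should offset part of the intrinsic barrier.

B: And the two bonds?

A: The forecaster expected C3-Br4 to be stretched well beyond its normal length, with substantial bromide character. It expected N8-C3 to stay clearly longer than a finished ammonium bond. It reasoned that a good donor should make the transition state earlier and that hindrance at the cage should discourage close approach.

B: Now the calculation. What stands behind its energies?

A: Energies are gas-phase electronic energy, counted from the separate molecules, except where stated. The coordinates and energies stem from a neural network potential named OrbMol v2.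

B: How high is it?

A: The calculation arrives at a 22.7 kcal/mol barrier. The blind guess of 15.0 kcal/mol for the barrier was 7.7 kcal/mol too low. The barrier rests on a single initial conformer.

B: What does the optimised structure look like?

A: It has N8-C3-Br4 at 179° in the transition structure. The charges and the Wiberg bond orders are from GFN2-xTB. The same structure carries a bond order of 0.41 for N8-C3 at the saddle point and a bond order of 0.53 for C3-Br4.

B: And the charge on the two partners?

A: The substrate has given up charge at the saddle point, and the bromomethane has taken up charge at the saddle point.

B: What are the lengths for C3-Br4?

A: The calculation sets a C3-Br4 distance of 1.94 Å at the reactant end of the path beside C3-Br4 of length 2.49 Å at the saddle. The guess of 2.45 Å for C3-Br4 lay 0.04 Å too short.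

B: And for N8-C3?

A: Here the computed pair is an N8-C3 distance of 1.50 Å at the end of the path and an N8-C3 distance of 1.94 Å at the saddle point. The guess of 2.03 Å for N8-C3 was 0.09 Å too long. The potential aims to copy ωB97M-V/def2-TZVPD.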